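Both reactions join a nitrile oxide to the same alkene, `[CH2:9]=[C:5](C)C`. In the hydrogen member the dipole is `[CH:4]#[N+:7][O-:2]`, with a hydrogen on C4; in the bromo member it is `[O-:2][N+:7]#[C:4]Br`, with a bromine on C4. Nothing else differs between the two. C4 is itself a reacting atom: the varied group sits directly on a carbon that gains a bond. That carbon is linked through N7 to O2, the other end of the dipole. On the alkene, C5 carries the two methyl groups and C9 is the methylene end. C4 meets C5 and O2 meets C9, and these two new bonds close a ring of five atoms. The products are drawn as `CC1(C)C=NOC1` and `CC1(C)CON=C1Br`.

From these structures the forecaster reasoned that two effects would pull against each other. The forecaster expected the bromine to lower the empty orbital of the dipole. That should strengthen the orbital interaction with the alkene and should help the bromo member. The forecaster also expected the large bromine on C4 to collide with the methyl groups on C5 as the new bond shortens. The forecaster thought, probably mistakenly, that the bromo dipole would bend at a greater cost than the parent dipole with hydrogen; a halogen on the carbon tends to make a nitrile oxide easier to bend. The forecaster concluded that these penalties would outweigh the electronic help, and it expected the hydrogen member to have the lower barrier by a gap that it also estimated.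

Energies are given in electronic energy at ωB97M-V/def2-TZVP//B3LYP-D3(BJ)/def2-SVP in the gas phase, unless something else is named, and a barrier is counted from the separated molecules. The blind forecast that the hydrogen member would have the lower barrier does not hold: the barrier in electronic energy above the separated molecules at ωB97M-V/def2-TZVP//B3LYP-D3(BJ)/def2-SVP in the gas phase for the bromo member, 13.2 kcal/mol, is lower than that for the hydrogen member, 18.6 kcal/mol. As for the size of the gap, the blind forecast of 2.0 kcal/mol for the gap by which the hydrogen member would lie below the other, both barriers taken in electronic energy above the separated molecules at ωB97M-V/def2-TZVP//B3LYP-D3(BJ)/def2-SVP in the gas phase, came out 7.4 kcal/mol too large. Going from the hydrogen member to the bromo member, the barrier in electronic energy above the separated molecules at ωB97M-V/def2-TZVP//B3LYP-D3(BJ)/def2-SVP in the gas phase of the bromo member lies 5.4 kcal/mol below that of the hydrogen member.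

In each member the reacting atoms of the transition state form a ring of five atoms. Bond orders are Wiberg bond orders in the IAO basis, at B3LYP-D3(BJ)/def2-SVP. The question starts at C4-C5, the new bond on the carbon that carries the varied group. C4-C5 stands at 31% of its change in bond order at the transition state of the hydrogen member; C4-C5 stands at 26% of its change in bond order at the transition state of the bromo member. At the oxygen end of the dipole stands O2-C9, the other new bond. The two members are about the same in the mean share of their change in bond order that the two forming bonds have made and the share of its change in bond order that O2-C9 has made, all at the transition state. For the evenness with which the bonds change, the synchronicity at the transition state of the bromo member, 0.94, is larger than that at the transition state of the hydrogen member, 0.88. On the position of the saddle point along the path, the transition state is early in both members. At the end of the step stand the two ring products, and the reaction energy in electronic energy between the separate, relaxed molecules of the two sides at ωB97M-V/def2-TZVP//B3LYP-D3(BJ)/def2-SVP in the gas phase for the bromo member, -56.6 kcal/mol, is lower than that for the hydrogen member, -46.2 kcal/mol. A second pair of barriers closes the comparison, and the barrier in electronic energy above the separated molecules at B3LYP-D3(BJ)/def2-SVP in the gas phase for the bromo member, 7.9 kcal/mol, is lower than that for the hydrogen member, 14.1 kcal/mol.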